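On seeing `[CH2:3]=[NH+:8][CH2-:6].C[C:5](C1OCCO1)=[CH2:7]>>C[C@@:5]1(C2OCCO2)[CH2:6][NH:8][CH2:3][CH2:7]1` the forecaster thought of the two carbon ends of the three-atom unit. The step drawn here, read from left to right, is a 1,3-dipolar cycloaddition of an azomethine ylide to an alkene. Partner A is `[CH2:3]=[NH+:8][CH2-:6]`, which bears C3, C6 and N8, and partner B is `[CH2:7]=[C:5](C)C1OCCO1`, which bears C5 and C7. Two bonds form, C3-C7 and C6-C5, and a five-membered ring containing N8 closes.

What could tell those two bonds apart? The forecaster reasoned that a ylide with two like ends should offer two equally nucleophilic carbons. It concluded that any difference would have to come from the alkene. C7 is a terminal methylene carbon, and C5 carries the methyl group and the cyclic acetal group. The forecaster expected C7 to be easy to reach and C5 to be harder to reach, since C5 would become quaternary. It expected C3-C7 to be the shorter forming bond at the transition state and C6-C5 the longer. It judged the alkene to be essentially unactivated, so the difference in length should stay moderate.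

How high would the climb be? The forecaster reasoned that the ylide would lie very high in energy with a small gap to the alkene. It expected this to keep the barrier down even for an unactivated partner. And how far along would the transition state be? The forecaster expected both new bonds to be long there. It concluded that the geometry should lie much closer to the reactants than to the product, which would make the transition state early.

Now the calculation, and the first thing to establish is whether a true saddle point joins the two ends. The optimised structure has a single imaginary frequency of 228i cm-1. What shape has the path? The path runs in two stages through a single transition state, with no minimum between them.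

How long are the forming bonds at that saddle point? The optimised structure holds a C3-C7 distance of 2.54 Å at the transition state. The forecast of 2.25 Å for C3-C7 was 0.29 Å too short. The second new bond comes out with a C6-C5 distance of 2.54 Å. The forecast of 2.50 Å for C6-C5 was 0.04 Å too short, which counts as a hit. Set side by side, C3-C7 at the transition state, 2.54 Å, and C6-C5, 2.54 Å, are about the same. For scale, the path ends with a C3-C7 distance of 1.55 Å at the product end of the path and a C6-C5 distance of 1.56 Å. How does the motion across the saddle point divide between the two? C3-C7 makes up 54% of the stretching of the two forming bonds in the imaginary mode, and C6-C5 makes up 46% of the stretching of the two forming bonds in the imaginary mode.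

A distance alone leaves open how much bond exists at it. The bond orders are of Wiberg's kind, in the IAO basis and the charges are IAO charges, at B3LYP-D3(BJ)/def2-SVP. The two new bonds stand at a C3-C7 bond order of 0.23 at the transition state and a C6-C5 bond order of 0.19. Inside the partners the calculation has a C3-N8 bond order of 1.37, an N8-C6 bond order of 1.36 and a C7-C5 bond order of 1.68. How far have the new bonds come on the way to the product? C3-C7 has covered 23% of the way to its product bond order, and C6-C5 has covered 20% of the way to its product bond order. On average the two forming bonds stand at 22% of their change in bond order. The blind forecast that the transition state would be early holds: this is an early transition state.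

Does charge move on the reacting carbons? At C3 the calculation has -0.37 e on C3 at the reactant end of the path, then -0.29 e on C3 at the transition state. At C6 it has -0.40 e on C6 at the reactant end of the path, then -0.31 e on C6 at the transition state. On the alkene carbons, the pairs are -0.30 e on C7 at the reactant end of the path, then -0.31 e on C7 at the transition state, and for the other carbon 0.02 e on C5 at the reactant end of the path, then -0.02 e on C5 at the transition state.

Which pair of frontier orbitals stands closer in energy? Partner A has the HOMO of partner A at -4.3 eV at B3LYP-D3(BJ)/def2-SVP and the LUMO of partner A at 0.1 eV at B3LYP-D3(BJ)/def2-SVP. Partner B has the HOMO of partner B at -6.9 eV at B3LYP-D3(BJ)/def2-SVP and the LUMO of partner B at 0.3 eV at B3LYP-D3(BJ)/def2-SVP. The gap from the HOMO of partner B to the LUMO of partner A at B3LYP-D3(BJ)/def2-SVP, 7.0 eV, is larger than the gap from the HOMO of partner A to the LUMO of partner B at B3LYP-D3(BJ)/def2-SVP, 4.6 eV.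

What remains to be known is the energy. What follows is electronic energy at ωB97M-V/def2-TZVP on geometries from B3LYP-D3(BJ)/def2-SVP in the gas phase, with each barrier counted from the complex of the two partners, wherever nothing else is named. What does each partner pay to reach its shape at the saddle point? The electronic distortion energy of partner A at B3LYP-D3(BJ)/def2-SVP in the gas phase, 4.9 kcal/mol, is smaller than that of partner B, 6.6 kcal/mol. Against that stands an electronic interaction energy of -16.1 kcal/mol between the two distorted partners at the transition state at B3LYP-D3(BJ)/def2-SVP in the gas phase. And what does the whole step come to? The calculation gives a reaction energy of -68.1 kcal/mol at ωB97M-V/def2-TZVP//B3LYP-D3(BJ)/def2-SVP in the gas phase, in electronic energy, between the minima at the two ends of the path.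

How high, finally, is the saddle point? Level after level on the same structures (the saddle point and the minima on both sides, from B3LYP-D3(BJ)/def2-SVP), the barrier in electronic energy above the complex of the two partners in the gas phase reads 5.4 kcal/mol at B3LYP-D3(BJ)/def2-SVP, 2.8 kcal/mol at M06-2X/6-31G(d), 4.7 kcal/mol at PBE0-D3(BJ)/def2-TZVP, 7.4 kcal/mol at ωB97X-D/def2-TZVP and 5.5 kcal/mol at ωB97M-V/def2-TZVP. The blind forecast of 10.0 kcal/mol for the barrier in electronic energy above the complex of the two partners at ωB97M-V/def2-TZVP//B3LYP-D3(BJ)/def2-SVP in the gas phase was 4.5 kcal/mol too high.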